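`C[C:9](C)=[CH2:1].Fc1cc(F)cc([C:3](=[O:6])[O:2][OH:5])c1>>C[C:9]1(C)[CH2:1][O:5]1.Fc1cc(F)cc([C:3]([OH:6])=[O:2])c1`

`C[C:9](Br)=[CH2:1].Fc1cc(F)cc([C:3](=[O:6])[O:2][OH:5])c1>>C[C@:9]1(Br)[CH2:1][O:5]1.Fc1cc(F)cc([C:3]([OH:6])=[O:2])c1`

The two reactions shown share their class: either one, taken from left to right as drawn, is an epoxidation of an alkene by a peracid (the Prilezhaev reaction).

One group is changed, and it sits on C9: the methyl member, drawn first, has a methyl group there, and the bromo member, drawn second, has a bromine atom; the second substituent on C9 is a methyl group in both. On the left-hand side of each reaction stand two molecules. One is the alkene, with C9 at one end of its double bond and the methylene carbon C1 at the other. The second is the peracid, where C3 hangs on a difluorophenyl ring and carries O6, and a chain runs from C3 through O2 and O5 to H5. On the right-hand side stand the epoxide, a three-membered ring of C1, C9 and O5, and the difluorobenzoic acid, whose carboxyl carbon is C3, with the former H5 now on O6. The bond changes are the same in both members. The right-hand side has C1-O5, C9-O5 and H5-O6, which the left-hand side lacks. O5-H5 and O5-O2 are gone. C1-C9 drops to a single bond, C3-O6 drops to a single bond, and O2-C3 rises to a double bond. The changed group stands directly on an atom whose bonds change, on both sides: on the alkene carbon C9 on the left, and on the ring carbon C9, bonded to O5, on the right.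

The reaction energies compared are electronic ones, for the gas phase; the same structures, those optimised at B3LYP-D3(BJ)/def2-SVP, are used at both levels; both reaction energies are defined alike: the difference between the separate, relaxed molecules of the two sides, with the left-hand side subtracted; lower means more negative or less positive, and a lower member is named only where the two differ by more than 1.0 kcal/mol.

The methyl member's reaction energy at M06-2X/def2-TZVP amounts to -55.6 kcal/mol, the bromo member's to -54.2 kcal/mol; the two differ by 1.4 kcal/mol, with the methyl member the lower.

For the reaction energy at ωB97M-V/def2-TZVP the calculation returns -52.4 kcal/mol for the methyl member and -51.3 kcal/mol for the bromo member; the methyl member's reaction energy is the lower of the two, by 1.1 kcal/mol.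

On paper, the bromo member's reaction forwards and the methyl member's backwards add up to an exchange, whose energy is the bromo member's reaction energy less the methyl member's.

The step from M06-2X/def2-TZVP to ωB97M-V/def2-TZVP changes the reaction energy of the methyl member by +3.2 kcal/mol and that of the bromo member by +2.9 kcal/mol; that takes the difference from +1.4 kcal/mol to +1.1 kcal/mol: a change of 0.3 kcal/mol.

In this class, where 756 pairs of 492 reactions are counted, this change of level shifts a reaction energy by 3.1 kcal/mol and the difference within a pair by 0.2 kcal/mol, median sizes; in eight pairs out of ten the difference changes by at most 0.4 kcal/mol; 420 pairs can be ranked at M06-2X/def2-TZVP, and at ωB97M-V/def2-TZVP the ranking is unchanged in 391, reversed in none and lost, as too close, in 29; this pair is one of the pairs counted for the class.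

If a pair is a new one of this class, the difference at M06-2X/def2-TZVP serves as the estimate at ωB97M-V/def2-TZVP, to within 0.4 kcal/mol eight times out of ten; in 391 of the 420 ranked pairs the lower member stays the same; a difference changes by 0.2 kcal/mol in the median, a reaction energy on its own shifts by 3.1 kcal/mol: at least twice as much; the accuracy of either level is not what these counts test.

Held against that rule, this pair's difference changes by 0.3 kcal/mol, within the rule's 0.4 kcal/mol; the ranking is the same both times: the methyl member lies lower at M06-2X/def2-TZVP and at ωB97M-V/def2-TZVP.

How often such an estimate holds was counted on some computed cases of the class; for further cases it may hold less often.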